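`CC[N:2]=[N+:7]=[N-:1].C1COC(C[C:6]#[CH:5])O1`

Ethyl group on N2 of the azide `CC[N:2]=[N+:7]=[N-:1]`, and N2 is the one nitrogen with a carbon on it; N7 sits in the middle of the chain with the plus charge, and N1 sits at the end with the minus charge. In the alkyne `C1COC(C[C:6]#[CH:5])O1`, C5 is the terminal carbon and holds one hydrogen, while C6 holds a methylene group. That methylene links to the carbon between the two oxygens of a saturated ring of five atoms, so the ring stands one atom away from C6. Two bonds form in this reaction: N2-C6 forms between the substituted ends, and N1-C5 forms between the free ends. N2-N7 drops to a single bond, and the triple bond C6-C5 gives way to a ring bond between those two carbons. The formal charges on N7 and N1 are gone. What is new in `CC[n:2]1[n:7][n:1][cH:5][c:6]1CC1OCCO1` is a ring of five atoms, three nitrogens and two carbons, in which N2 bears the ethyl group, C6 bears the methylene arm and C5 bears its hydrogen.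

For this reaction's class there is a card (the numbers of one class's reactions, counted together), made from 52 reactions that we computed ourselves; as drawn, each is a 1,3-dipolar cycloaddition of an azide to an alkyne; these reactions all pair an azide with a terminal alkyne; the card takes, of each reaction, the path that bonds the substituted carbon of the alkyne to the substituted nitrogen of the azide. The card's reactions differ from one another in the group on the azide's nitrogen and the group on the methylene carbon beside a terminal triple bond; in all else that is drawn they are alike. Energies are electronic energies at ωB97M-V/def2-TZVP//B3LYP-D3(BJ)/def2-SVP in the gas phase; a barrier counts from the separated molecules. The barriers on the card centre on a median of 18.0 kcal/mol and, for eight of ten, stay between 16.4 kcal/mol and 19.3 kcal/mol. On its own members, one left out at a time, the card's estimate errs by 1.1 kcal/mol on the mean and stays within two kcal/mol for 88% of them. Left out in its turn, this reaction is given 18.0 kcal/mol. Computed, this reaction's barrier comes to 18.5 kcal/mol. Among the card's barriers this one lies inside the span that holds eight of ten. The estimate stands 0.5 kcal/mol too low, which is smaller than the 1.1 kcal/mol that the card errs by on the mean. At the saddle point, N2-C6 spans 2.20 Å to 2.25 Å over the card's middle eight tenths, is estimated at 2.23 Å and calculated at 2.24 Å; N1-C5 spans 2.10 Å to 2.16 Å over the card's middle eight tenths, is estimated at 2.12 Å and calculated at 2.14 Å. Which of the two forming bonds is the longer, the estimate has right: N2-C6.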